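`COCC[C@:3]1([Cl:1])[N:5]=[N:4]1`

C3-N5 and C3-N4 are the two bonds that have to break in `COCC[C@:3]1([Cl:1])[N:5]=[N:4]1>>COCC[C:3][Cl:1].[N:5]#[N:4]`, and no bond forms as drawn. The step drawn here, read from left to right, is a loss of dinitrogen from a diazirine to a carbene.

The reactant `COCC[C:3]1([Cl:1])[N:5]=[N:4]1` holds a three-membered ring. C3 is its only carbon, and it bears Cl1 and a two-carbon chain ending in a methoxy group. N5-N4 is drawn double in the ring and triple in the product `N#N`. C3 stays bonded to Cl1 on both sides of the arrow, and `COCC[C]Cl` carries the chain. What becomes of these bonds on the way across?

Where do the two ring bonds start? The optimised reactant has C3-N5 at 1.45 Å at the reactant end of the path and C3-N4 at 1.45 Å. How long are they at the saddle point? The optimised structure there has C3-N5 at 1.76 Å and C3-N4 at 2.08 Å at the transition state.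

To follow the bonding, the bond orders are of Wiberg's kind, in the IAO basis and the charges are IAO charges, at B3LYP-D3(BJ)/def2-SVP. How far has each ring bond come? C3-N5 stands at 34% of its change in bond order at the transition state, and C3-N4 stands at 48% of its change in bond order. The bond order of C3-N4 at the transition state, 0.51, is smaller than that of C3-N5, 0.64. The two breaking bonds have made 41% of their change in bond order on average at the transition state, and the structure has a synchronicity of 0.82 at the transition state.

What of the two bonds that survive the step? The nitrogen pair has a bond order of 2.40 for N5-N4 at the transition state, and the bond to chlorine has a bond order of 1.13 for C3-Cl1.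

Does C3 take up electrons on the way? It carries a charge of 0.16 e on C3 at the reactant end of the path, against a charge of -0.05 e on C3 at the transition state.

Where between reactant and product does this saddle point lie? The transition state is central, and the path has a single stage.

How high is the climb to it? Here what follows is electronic energy with zero-point energy at ωB97M-V/def2-TZVP on geometries from B3LYP-D3(BJ)/def2-SVP in the gas phase wherever nothing else is named, with each barrier counted from the reactant at its lowest located minimum. The calculation gives a barrier of 33.4 kcal/mol in electronic energy with zero-point energy above the reactant at its lowest located minimum at ωB97M-V/def2-TZVP//B3LYP-D3(BJ)/def2-SVP in the gas phase.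

Does a surrounding continuum change the height? For the polar medium, going from the gas phase to the SMD (solvation model based on density) continuum model of acetonitrile at B3LYP-D3(BJ)/def2-SVP, in electronic energy, moves the barrier, counted from the reactant at its lowest located minimum, by 0.7 kcal/mol, which counts as about the same.

Where does the step end? The two products stand at a reaction energy of 4.1 kcal/mol in electronic energy with zero-point energy between the separate, relaxed molecules of the two sides at ωB97M-V/def2-TZVP//B3LYP-D3(BJ)/def2-SVP in the gas phase.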